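`C/[N+:6]([CH2-:5])=[CH:1]\C#N.FC(F)(F)[CH:8]=[CH2:7]`

A cyano group sits on C1 of the ylide, next to the positively charged N6, and a trifluoromethyl group sits on C8 of the alkene: `C/[N+:6]([CH2-:5])=[CH:1]\C#N.FC(F)(F)[CH:8]=[CH2:7]>>C[N:6]1[CH2:5][C@H:8](C(F)(F)F)[CH2:7][C@@H:1]1C#N`. The step drawn here, read from left to right, is a 1,3-dipolar cycloaddition of an azomethine ylide to an alkene.

The ylide, `[CH2-:5]/[N+:6](C)=[CH:1]/C#N`, has N6 at its centre, bearing a methyl group and the formal plus charge. N6 is double-bonded to C1, which bears one hydrogen and the cyano group, and single-bonded to C5, a methylene carbon with the formal minus charge. The alkene, `[CH2:7]=[CH:8]C(F)(F)F`, has two carbons joined by a double bond: C7 is a methylene end with two hydrogens, and C8 bears one hydrogen and the trifluoromethyl group. On the product side stands one molecule, `C[N:6]1[CH2:5][C@H:8](C(F)(F)F)[CH2:7][C@@H:1]1C#N`, with no formal charges. Its ring has five members, four carbons and one nitrogen. C1-C7 is a new bond, joining the carbon with the cyano group to the methylene end of the alkene. C5-C8 is also new, joining the methylene carbon of the ylide to the carbon with the trifluoromethyl group. C7-C8 drops to a single bond. The carbon-nitrogen double bond of the ylide is a single bond in the product. C1 and C8 are both stereocentres as drawn in the product.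

Electronic energies in the gas phase are used throughout; each reaction energy is taken between the separate, relaxed molecules of the two sides; one set of geometries, optimised at B3LYP-D3(BJ)/def2-SVP, serves both levels. From B3LYP-D3(BJ)/def2-SVP to B3LYP-D3(BJ)/def2-TZVP this step's reaction energy goes from -59.9 kcal/mol to -53.0 kcal/mol: the reaction energy shifts by +6.9 kcal/mol. Within the class, over 449 counted steps, the shift has a median of +6.7 kcal/mol, eight of ten from +5.9 kcal/mol to +8.0 kcal/mol; this step is among those counted and lies inside that span. As to a further step of the class, the reaction energy at B3LYP-D3(BJ)/def2-TZVP is estimated as the one at B3LYP-D3(BJ)/def2-SVP plus 6.7 kcal/mol, with a margin of 1.3 kcal/mol, that span's farthest reach from its median; it is the shift's spread that the margin measures: how near either level comes to the true value is another matter. Applied to this step, the rule turns -59.9 kcal/mol into -53.2 kcal/mol (plus 6.7 kcal/mol), against -53.0 kcal/mol at B3LYP-D3(BJ)/def2-TZVP, 0.2 kcal/mol away, inside the margin. This step's reaction energy is better taken from ωB97M-V/def2-TZVP, which on the same geometries gives -67.1 kcal/mol.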